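Can you take me through this reaction, starting from the structures?

Gladly, and we begin with the drawing itself: `FC(F)(F)/C=[C:5](\[NH3+:1])[O-:9].[OH2:7]>>FC(F)(F)/C=[C:5](\[NH2:1])[OH:9].[OH2:7]`. Read the left side first. C5 carries three things: the nitrogen N1, drawn as a positively charged ammonium group with H1 among its hydrogens; the oxygen O9, drawn with a negative charge; and a double bond to a carbon that bears the trifluoromethyl group. So N1 and O9 are both bonded to C5, and their formal charges have opposite signs. The second partner is a plain water molecule, with O7 as its oxygen and H7 as one of its two hydrogens.

Now read the right side. N1 is a neutral amino group, O9 is a neutral hydroxyl group that holds the former H7, and the former H1 stands on O7 in a new water molecule. The trifluoromethyl group and the carbon-carbon double bond are drawn alike on both sides.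

The step drawn here, read from left to right, is a proton transfer step of an addition of a nitrogen nucleophile to a heterocumulene (the proton moves in the zwitterion over one relay molecule).

Count the bonds. Two bonds form, H1-O7 and O9-H7, and two break, H1-N1 and O7-H7. Each of the two hydrogens has to move from one heavy atom to another: H1 goes from N1 to O7, and H7 goes from O7 to O9. O7 thus gives up one hydrogen and takes another, and it stands in a water molecule on both sides of the arrow.

Two conventions are needed for the numbers. Unless something else is named, an energy here is an electronic energy at B3LYP-D3(BJ)/ma-def2-SVP (with p functions on hydrogen) in a conductor-like polarizable continuum model of water, and a barrier is counted from the complex of the two partners; the geometries were optimised in that medium too. The bond orders are of Wiberg's kind, in the IAO basis and the charges are IAO charges.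

Now follow H1 and H7 along the path. At 26% of the stretch of the path in which the bonds change the electronic energy at B3LYP-D3(BJ)/ma-def2-SVP (with p functions on hydrogen) in a conductor-like polarizable continuum model of water is 5.3 kcal/mol above the complex of the two partners, with H1-O7 at 1.48 Å (bond order 0.20), O9-H7 at 1.49 Å (0.20), H1-N1 at 1.08 Å (0.68), O7-H7 at 1.02 Å (0.67).

How high does the path go? The calculation finds an 11.2 kcal/mol barrier in electronic energy above the complex of the two partners at B3LYP-D3(BJ)/ma-def2-SVP (with p functions on hydrogen) in a conductor-like polarizable continuum model of water. Beside it stands an 11.7 kcal/mol barrier in electronic energy above the complex of the two partners at ωB97M-V/def2-TZVP//B3LYP-D3(BJ)/ma-def2-SVP (with p functions on hydrogen) in a conductor-like polarizable continuum model of water.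

Where does the transition state lie? The transition state comes at 40% of the stretch of the path in which the bonds change.

How far have the bonds come there? Judged by how far the bond changes have come at the transition state, 46% on average (under 40% early, over 60% late), the transition state is central; the per cent of the stretch says where it lies on the way, which is another measure.

Do the bonds change together or one after the other? Along the path H1-N1 and O7-H7 change together. The path runs in one stage.

And what of H1 and H7 at the transition state itself? At the transition state, H1-O7 and H1-N1 are about equally far along, and at the transition state, O9-H7 and O7-H7 are about equally far along.

Turn to H1 and H7 once more, with N1 and O7 as their old partners. At 99% of the stretch of the path in which the bonds change the electronic energy at B3LYP-D3(BJ)/ma-def2-SVP (with p functions on hydrogen) in a conductor-like polarizable continuum model of water is 2.3 kcal/mol below the complex of the two partners, with H1-O7 at 0.98 Å (bond order 0.79), O9-H7 at 1.00 Å (0.71), H1-N1 at 1.98 Å (0.08), O7-H7 at 1.68 Å (0.14).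

Note that the point at 99% of that stretch is not the path's end: its energy stands 5.2 kcal/mol above the minimum at the product end of the path. The step has a -7.5 kcal/mol reaction energy in electronic energy between the minima at the two ends of the path at B3LYP-D3(BJ)/ma-def2-SVP (with p functions on hydrogen) in a conductor-like polarizable continuum model of water.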